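The isobutyl member: `[CH3:3][OH:8].COC[C:5](CC(C)C)=[O:6]>>[CH2:3]=[O:8].COC[C@H:5](CC(C)C)[OH:6]`. The 2-chlorophenyl member: `[CH3:3][OH:8].COC[C:5](c1ccccc1Cl)=[O:6]>>[CH2:3]=[O:8].COC[C@@H:5](c1ccccc1Cl)[OH:6]`. Taken from left to right as drawn, the one reaction is an uncatalysed transfer of two hydrogens from an alcohol to a carbonyl group and so is the other.

The isobutyl member and the 2-chlorophenyl member start from the same alcohol, methanol, and both give formaldehyde on the right-hand side. The other molecule on the left is a ketone in each case, with C5 as its carbonyl carbon and O6 as its carbonyl oxygen. On the right-hand side, that ketone has become a secondary alcohol. Two bonds are new on the right: H3-C5 puts a hydrogen on C5, and H8-O6 completes the hydroxyl group of the product. Two bonds are gone: H3-C3, a carbon-hydrogen bond of the methanol, and O8-H8, its hydroxyl bond. C3-O8 rises to a double bond, and C5-O6 drops to a single bond. The one group that is changed is a substituent on C5: an isobutyl group in the isobutyl member, joined through its methylene carbon, and a 2-chlorophenyl group in the 2-chlorophenyl member, joined through a ring carbon. On both sides of each reaction, this group sits directly on C5, an atom whose bonds change. The chlorine stands further off, on the ring carbon next to the one bonded to C5.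

Both reaction energies are defined alike: the difference between the separate, relaxed molecules of the two sides, with the left-hand side subtracted; reaction energies are ranked with their signs, the more negative being the lower, and not ranked at 1.0 kcal/mol or less apart; the four numbers rest on the structures optimised at B3LYP-D3(BJ)/def2-SVP, on which the harmonic frequencies are computed at the same level; the level B3LYP-D3(BJ)/def2-SVP and the gas phase are common to the four reaction energies; a molecule's zero-point-corrected energy takes in, beside the electronic energy, the energy that its harmonic vibrations keep at absolute zero. The isobutyl member's reaction energy in electronic energy amounts to 5.8 kcal/mol, the 2-chlorophenyl member's to 1.7 kcal/mol; the two differ by 4.1 kcal/mol, with the 2-chlorophenyl member the lower. The isobutyl member has a reaction energy of 5.9 kcal/mol in the zero-point-corrected energy, the 2-chlorophenyl member one of 1.5 kcal/mol; the difference comes to 4.4 kcal/mol, and the lower value belongs to the 2-chlorophenyl member. Run the 2-chlorophenyl member's reaction forwards and the isobutyl member's backwards, on paper: the energy of that exchange is the 2-chlorophenyl member's reaction energy less the isobutyl member's. The step from electronic energy to the zero-point-corrected energy changes the reaction energy of the isobutyl member by +0.1 kcal/mol and that of the 2-chlorophenyl member by -0.2 kcal/mol: the difference goes from -4.1 kcal/mol to -4.4 kcal/mol, a change of 0.3 kcal/mol. For 242 pairs from 215 reactions of the class, the median sizes are 0.3 kcal/mol for the shift of a reaction energy and 0.2 kcal/mol for the change of a difference; in eight pairs out of ten the change stays at 0.4 kcal/mol or less; a lower member is named in electronic energy in 153 pairs; in the zero-point-corrected energy that member stays lower in 145, gives way in none, and the call is too close in 8; that count includes this pair. On a further pair from this class, the difference in the zero-point-corrected energy can be put equal to the one in electronic energy, a rule that is off by 0.4 kcal/mol or less eight times out of ten; in 145 of the 153 ranked pairs the lower member stays the same; the 0.2 kcal/mol of a difference compares with 0.3 kcal/mol for a reaction energy on its own: larger, though not double; the counts compare one setting with the other and give no verdict on the harmonic treatment. This pair: a change of 0.3 kcal/mol in the difference, within the 0.4 kcal/mol that covers eight pairs in ten; in electronic energy as in the zero-point-corrected energy, the lower reaction energy belongs to the 2-chlorophenyl member.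

How often such an estimate holds was counted on some computed cases of the class; for further cases it may hold less often.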